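The methoxy member: `CO[CH2:4][C@H:7](C#N)[O:3][C:9](SC)=[S:8]>>CO/[CH:4]=[CH:7]/C#N.CS[C:9](=[O:3])[SH:8]`. The trifluoromethyl member: `CS[C:9](=[S:8])[O:3][C@@H:7](C#N)[CH2:4]C(F)(F)F>>CS[C:9]([SH:8])=[O:3].N#C/[CH:7]=[CH:4]/C(F)(F)F`. One class holds both reactions shown: taken from left to right as drawn, either one is a Chugaev elimination.

One group is swapped between these two structures: the methoxy member has a methoxy group on C4, joined through its oxygen, and the trifluoromethyl member has a trifluoromethyl group there, joined through its carbon. On the left-hand side of each reaction stands one molecule, a xanthate. Its C7 bears a cyano group, a hydrogen and O3; O3 is bonded to C9, which bears S8 as a thione sulfur and a methylthio group. C4 is bonded to C7 and holds H4. On the right-hand side stand two molecules. One is an alkene with C4 and C7 as its double-bond carbons, the cyano group on C7 and the swapped group on C4. The other is a small molecule built from O3, C9 and S8, with the former H4 on S8. The H4-S8 bond is new, and the H4-C4 and C7-O3 bonds are gone. C4-C7 rises to a double bond, O3-C9 rises to a double bond, and C9-S8 drops to a single bond. On both sides the swapped group sits on C4, an atom whose bonds change, next to C7; on the right-hand side it stands in the alkene, apart from C9 and S8.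

The structures of reactants and products were optimised once, in the gas phase, and both media use them; the reaction energies compared are electronic ones, from the single level B3LYP-D3(BJ)/def2-SVP; a reaction energy is, for both members, the difference between the separate, relaxed molecules of the two sides, left-hand side subtracted from right-hand side; reaction energies are ranked with their signs, the more negative being the lower, and not ranked at 1.0 kcal/mol or less apart. The reaction energies in the gas phase are -1.1 kcal/mol (the methoxy member) and 11.6 kcal/mol (the trifluoromethyl member): the methoxy member is lower in reaction energy by 12.7 kcal/mol. In a conductor-like polarizable continuum model of acetonitrile, -4.7 kcal/mol is computed as the reaction energy of the methoxy member, 10.0 kcal/mol as that of the trifluoromethyl member; the difference comes to 14.7 kcal/mol, and the lower value belongs to the methoxy member. Run the trifluoromethyl member's reaction forwards and the methoxy member's backwards, on paper: the energy of that exchange is the trifluoromethyl member's reaction energy less the methoxy member's. The shifts from the gas phase to the conductor-like model of acetonitrile are -3.6 kcal/mol (the methoxy member) and -1.6 kcal/mol (the trifluoromethyl member); with its sign, the difference is +12.7 kcal/mol before and +14.7 kcal/mol after the change, 2.0 kcal/mol apart. For 124 counted pairs from 141 reactions of the class, 0.6 kcal/mol is the median size of a difference's change, 1.2 kcal/mol that of a reaction energy's shift; in eight pairs out of ten the change is 1.2 kcal/mol or less; 96 pairs can be ranked in the gas phase, and in the conductor-like model of acetonitrile the ranking is unchanged in 84, reversed in none and lost, as too close, in 12; this pair is one of the pairs counted for the class. For one more pair from the class, the difference in the conductor-like model of acetonitrile can be put equal to the one in the gas phase, a rule that is off by 1.2 kcal/mol or less eight times out of ten; in 84 of the 96 ranked pairs the lower member stays the same; a difference changes by 0.6 kcal/mol in the median, a reaction energy on its own shifts by 1.2 kcal/mol: at least twice as much; what is measured is the change of medium, not the error of the continuum model. Held against that rule, this pair's difference changes by 2.0 kcal/mol, outside the rule's 1.2 kcal/mol; in the gas phase as in the conductor-like model of acetonitrile, the lower reaction energy belongs to the methoxy member.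

How often such an estimate holds was counted on some computed cases of the class; for further cases it may hold less often.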